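The forecaster thought of a diene meeting a carbonyl group on seeing this reaction: `C/[CH:1]=[CH:5]/[CH:6]=[CH2:4].c1cc(C[CH:9]=[O:8])ccn1>>C[C@@H:1]1[CH:5]=[CH:6][CH2:4][O:8][C@H:9]1Cc1ccncc1`. The step drawn here, read from left to right, is a hetero-Diels-Alder reaction of a diene with a heterodienophile. Partner A is `[CH2:4]=[CH:6]/[CH:5]=[CH:1]/C`, which bears C1, C4, C5 and C6, and partner B is `[O:8]=[CH:9]Cc1ccncc1`, which bears O8 and C9.

Read the drawing with me before we go on. C1 carries the methyl group, C4 is the unsubstituted end of the diene, and C9 is the carbonyl carbon, which bears the pyridylmethyl group. Which bonds must change? C1-C9 forms and C4-O8 forms. C1-C5 drops to a single bond, C6-C4 drops to a single bond, C5-C6 rises to a double bond and C9-O8 drops to a single bond. The product is a ring of six atoms with one oxygen in it, and its remaining double bond lies between C5 and C6. The path we follow here is the exo one.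

Now sit where the forecaster sat, with only this drawing in front of you. What would you make of the aldehyde? The forecaster reasoned that the pyridylmethyl group would neither activate the carbonyl nor conjugate with it. It concluded that the aldehyde would be a poor dienophile. And the barrier? It reasoned that a neutral diene and an unactivated aldehyde with no Lewis acid would meet a barrier raised further by the cost of bringing two molecules together. And the two new bonds? The forecaster reasoned that C1 would be the more nucleophilic diene end and that C9 would be the electrophilic partner for it, but it was probably mistaken about C1, since a methyl group there normally makes the far end, C4, the more nucleophilic one. It expected C1-C9 to be a close contact at the saddle point. It expected C4-O8 to stay a long contact, and it thought the oxygen lone pairs and the polarity of the carbonyl would make that bond a late closure. What about the transition state as a whole? The forecaster concluded that one advanced contact and one hardly begun would give a central transition state overall.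

Now open the calculation. The path has a single stage, and its saddle point carries a single imaginary frequency of 529i cm-1. How close have the reacting atoms come there? Take the new carbon-carbon bond, where you find C1-C9 measuring 1.54 Å at the product end of the path and C1-C9 measuring 2.09 Å at the transition state. The forecast of 2.02 Å for C1-C9 turned out 0.07 Å too short, which counts as a hit. Turn to the carbon-oxygen bond, where the path gives C4-O8 measuring 1.41 Å at the product end of the path and C4-O8 measuring 2.00 Å at the transition state. The forecast of 2.50 Å for C4-O8 turned out 0.50 Å too long.

How far have the bonds come at that point? The charges are IAO charges and the bond orders are of Wiberg's kind, in the IAO basis, at B3LYP-D3(BJ)/def2-SVP. The forming bonds stand with C1-C9 with a bond order of 0.45 at the transition state and C4-O8 with a bond order of 0.38. Around the diene frame the structure has C5-C6 with a bond order of 1.44, C1-C5 with a bond order of 1.39 and C6-C4 with a bond order of 1.45. The carbonyl group has C9-O8 with a bond order of 1.44. Put as progress, C1-C9 has made 46% of its change in bond order, and C4-O8 has made 39% of its change in bond order. The two forming bonds have made 43% of their change in bond order on average, with a synchronicity of 0.91 at the transition state. The blind forecast that the transition state would be central holds: the saddle point is central.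

Now to the energies. Energies are given in free energy (low modes after Grimme, 1 atm) at M06-2X/def2-TZVP//B3LYP-D3(BJ)/def2-SVP in the gas phase and a barrier is counted from the separated molecules, unless something else is named. What does it cost the partners to reach that shape? The 27.7 kcal/mol of electronic energy to distort partner A, the 15.2 kcal/mol of electronic energy to distort partner B and the electronic interaction energy of -23.4 kcal/mol between them add up to the barrier of 19.5 kcal/mol in electronic energy above the separated molecules at B3LYP-D3(BJ)/def2-SVP in the gas phase. On the orbital side, the gap from the HOMO of partner B to the LUMO of partner A at B3LYP-D3(BJ)/def2-SVP, 6.1 eV, is larger than the gap from the HOMO of partner A to the LUMO of partner B at B3LYP-D3(BJ)/def2-SVP, 5.1 eV. The step as a whole carries a reaction energy that comes to -7.1 kcal/mol in free energy (low modes after Grimme, 1 atm) between the separate, relaxed molecules of the two sides at M06-2X/def2-TZVP//B3LYP-D3(BJ)/def2-SVP in the gas phase. And how high is the climb in free energy? Keeping the structures of the saddle point and of the minima on both sides as B3LYP-D3(BJ)/def2-SVP gave them, the barrier in free energy (low modes after Grimme, 1 atm) above the separated molecules in the gas phase is 36.5 kcal/mol at B3LYP-D3(BJ)/def2-SVP, 38.5 kcal/mol at M06-2X/6-31G(d), 34.8 kcal/mol at PBE0-D3(BJ)/def2-SVP, 42.0 kcal/mol at ωB97X-D/6-311+G(d,p) and 42.6 kcal/mol at M06-2X/def2-TZVP. The blind forecast of 32.0 kcal/mol for the barrier in free energy (low modes after Grimme, 1 atm) above the separated molecules at M06-2X/def2-TZVP//B3LYP-D3(BJ)/def2-SVP in the gas phase turned out 10.6 kcal/mol too low.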